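`[N-:7]=[N+:1]=[O:5].COc1cccc(C[C:3]#[CH:9])c1>>COc1cccc(C[c:3]2[o:5][n:1][n:7][cH:9]2)c1`

`[N-:7]=[N+:1]=[O:5].Fc1cc(F)cc(C[C:3]#[CH:9])c1>>Fc1cc(F)cc(C[c:3]2[o:5][n:1][n:7][cH:9]2)c1`

One class holds both reactions shown: taken from left to right as drawn, either one is a 1,3-dipolar cycloaddition of nitrous oxide to an alkyne.

Both members share one left-hand partner, nitrous oxide, a chain of three atoms with N1 between N7 and O5. The other left-hand partner in both members is a terminal alkyne whose triple bond joins C3 to C9; C9 bears hydrogen, and C3 bears a methylene carbon that links it to an aryl ring. The right-hand side of each member is a single molecule in which these five atoms form a ring, running O5, N1, N7, C9, C3 and back to O5. The new bonds on that side are O5-C3 and N7-C9. All three pairs O5-N1, N1-N7 and C3-C9 stay joined as ring bonds; what is gone is the triple bond drawn for C3-C9 and the double bond drawn for O5-N1 on the left-hand side, while N1-N7 stays double in the ring's Kekulé form. The one change of group lies on the aryl ring: the 3-methoxyphenyl member has a methoxy group at one position meta to the methylene carbon, the 3,5-difluorophenyl member a fluorine atom at both meta positions. On both sides of each reaction this group stands further off, on the aryl ring beyond the methylene carbon attached to C3.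

One definition serves both members: right-hand side less left-hand side, taken between the separate, relaxed molecules of the two sides; structures are not part of the comparison: reactants and products are the gas-phase ones in both media; only the medium changes; the reaction energies stay electronic and at B3LYP-D3(BJ)/def2-SVP; two reaction energies within 1.0 kcal/mol of each other are too close to call; otherwise the more negative one is named as the lower.

In the gas phase, -46.8 kcal/mol is computed as the reaction energy of the 3-methoxyphenyl member, -45.6 kcal/mol as that of the 3,5-difluorophenyl member; the two differ by 1.2 kcal/mol, with the 3-methoxyphenyl member the lower.

The 3-methoxyphenyl member has a reaction energy of -47.1 kcal/mol in a conductor-like polarizable continuum model of toluene, the 3,5-difluorophenyl member one of -46.0 kcal/mol: the 3-methoxyphenyl member is lower in reaction energy by 1.1 kcal/mol.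

Run the 3,5-difluorophenyl member's reaction forwards and the 3-methoxyphenyl member's backwards, on paper: the energy of that exchange is the 3,5-difluorophenyl member's reaction energy less the 3-methoxyphenyl member's.

As the medium changes, the 3-methoxyphenyl member's reaction energy shifts by -0.3 kcal/mol, the 3,5-difluorophenyl member's by -0.4 kcal/mol; the difference was +1.2 kcal/mol and becomes +1.1 kcal/mol: a change of 0.1 kcal/mol.

For 30 counted pairs from 31 reactions of the class, 0.2 kcal/mol is the median size of a difference's change, 0.2 kcal/mol that of a reaction energy's shift; in eight pairs out of ten the change is 0.4 kcal/mol or less; a lower member is named in the gas phase in 13 pairs; in the conductor-like model of toluene that member stays lower in 10, gives way in none, and the call is too close in 3; this pair is one of the pairs counted for the class.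

If a pair is a new one of this class, take the difference as it stands in the gas phase and use that value in the conductor-like model of toluene: eight pairs out of ten stay within 0.4 kcal/mol; the lower member stays the lower in 10 of 13 pairs that can be ranked; for a single reaction energy the median shift, 0.2 kcal/mol, is not above the 0.2 kcal/mol by which a difference changes; what is measured is the change of medium, not the error of the continuum model.

This pair's own difference changes by 0.1 kcal/mol between the two settings, within the rule's 0.4 kcal/mol; the 3-methoxyphenyl member stays the lower member, in the gas phase and in the conductor-like model of toluene.

How often such an estimate holds was counted on some computed cases of the class; for further cases it may hold less often.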